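Student: Which bonds have to be made and broken in `C/[CH:9]=[CH:7]/[CH-:4][N+:8](c1cccnc1)=[CH2:2]>>C[C@H:9]1[CH2:2][N:8](c2cccnc2)[CH:4]=[CH:7]1`?

Tutor: The bond to make is C2-C9, and its two atoms stand at the ends of the five-atom chain C2, N8, C4, C7, C9. As drawn, from left to right, this step is a 1,5-electrocyclisation of a C-vinyl azomethine ylide. The reactant is neutral overall but carries two formal charges, positive on N8 and negative on C4. N8 is double-bonded to C2, a methylene end, and singly bonded to C4 and to a pyridine ring, through the ring carbon meta to the ring nitrogen. C4 carries one hydrogen and is joined to C7. C7-C9 is a double bond drawn trans, with C4 and the methyl group on opposite sides, and C9 bears that methyl group and one hydrogen. On the product side, no bond between labelled atoms is gone. The product has no formal charges, and its five-membered ring holds N8, C2, C9, C7 and C4. N8-C2 drops to a single bond, C7-C9 drops to a single bond, and C4-C7 rises to a double bond. C9 is a stereocentre, drawn in one configuration. The two levels differ in how the energy is computed, not in the structures: the geometries are those of B3LYP-D3(BJ)/def2-SVP; a reaction energy is the difference between the reactant and the product, each at its lowest located minimum; the energies are electronic, in the gas phase. The reaction energy of this step is -42.5 kcal/mol at B3LYP-D3(BJ)/def2-SVP, -49.0 kcal/mol at ωB97M-V/def2-TZVP; the shift is -6.5 kcal/mol. In this class, with 169 steps counted, the shift has its median at -6.9 kcal/mol; -8.1 kcal/mol to -4.1 kcal/mol holds eight of ten; this step, one of those counted, lies inside that span. Given a further step of the class, its reaction energy at B3LYP-D3(BJ)/def2-SVP less 6.9 kcal/mol stands for the one at ωB97M-V/def2-TZVP; 2.8 kcal/mol is the margin (how far that span reaches from its median); the margin is on the shift between the two levels alone, not on how accurate either level is. For this step the rule yields -42.5 kcal/mol less 6.9 kcal/mol, that is -49.4 kcal/mol, against -49.0 kcal/mol at ωB97M-V/def2-TZVP; the difference, 0.4 kcal/mol, is inside the margin; the rule aside, 6.5 kcal/mol separates the value at B3LYP-D3(BJ)/def2-SVP from the value at ωB97M-V/def2-TZVP.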